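What number should I quote as the barrier of this hydrogen shift, when one saddle point can be given several values?

Start with the step as drawn: `C/[C:6]([CH-:5][N+:2](c1ccncc1)=[CH2:8])=[C:3](\C)[CH3:1]>>C/[C:6](=[CH:5]/[N:2](c1ccncc1)[CH3:8])[C:3](C)=[CH2:1]`. N2 carries the pyridine ring, the formal positive charge and a double bond to the methylene carbon C8. Its other neighbour, C5, bears the formal negative charge and is joined to C6. C6 carries a methyl group and a double bond to C3, and C3 carries a second methyl group and the methyl carbon C1, which holds H1.

Reading across the arrow, H1-C1 breaks and H1-C8 forms. C1-C3 rises to a double bond, and so does C6-C5. C3-C6 drops to a single bond, and N2-C8 does the same. The step drawn here, read from left to right, is a [1,6] shift of hydrogen from a methyl group, cis to the dipole on the far carbon of the vinyl group, to the methylene end of a vinyl azomethine ylide, giving an N-methyl-1-aminodiene.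

Two questions are open. How high is the saddle point, and how far does that height move when we change the kind of energy, the level or the medium?

We need a convention before any value: unless something else is named, an energy here is an electronic energy at ωB97M-V/def2-TZVP on geometries from B3LYP-D3(BJ)/def2-SVP in the gas phase and a barrier is counted from the reactant at its lowest located minimum. On that convention, the calculation finds a barrier of 5.0 kcal/mol in electronic energy above the reactant at its lowest located minimum at ωB97M-V/def2-TZVP//B3LYP-D3(BJ)/def2-SVP in the gas phase.

Now take the kinds of energy one at a time. With zero-point energy included, the step shows a barrier of 3.7 kcal/mol in electronic energy with zero-point energy above the reactant at its lowest located minimum at ωB97M-V/def2-TZVP//B3LYP-D3(BJ)/def2-SVP in the gas phase. The enthalpy of activation is the enthalpy difference between the saddle point and the reactant, which corrects the electronic energy difference for zero-point and thermal motion. For this shift, the enthalpy entry is a barrier of 3.0 kcal/mol in enthalpy above the reactant at its lowest located minimum at ωB97M-V/def2-TZVP//B3LYP-D3(BJ)/def2-SVP in the gas phase. Moving on to free energy, we reach a barrier of 4.8 kcal/mol in free energy (harmonic, 1 atm) above the reactant at its lowest located minimum at ωB97M-V/def2-TZVP//B3LYP-D3(BJ)/def2-SVP in the gas phase. Treating the low modes separately brings a barrier of 4.5 kcal/mol in free energy (low modes after Grimme, 1 atm) above the reactant at its lowest located minimum at ωB97M-V/def2-TZVP//B3LYP-D3(BJ)/def2-SVP in the gas phase. The standard state is the remaining choice. For the harmonic treatment, the step then has a barrier of 4.8 kcal/mol in free energy (harmonic, 1 M) above the reactant at its lowest located minimum at ωB97M-V/def2-TZVP//B3LYP-D3(BJ)/def2-SVP in the gas phase. With the Grimme treatment, it has a barrier of 4.5 kcal/mol in free energy (low modes after Grimme, 1 M) above the reactant at its lowest located minimum at ωB97M-V/def2-TZVP//B3LYP-D3(BJ)/def2-SVP in the gas phase.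

Next, keep the geometries and change the method. The barrier in electronic energy above the reactant at its lowest located minimum in the gas phase, always with the saddle point and the minima on both sides as optimised at B3LYP-D3(BJ)/def2-SVP, comes to 1.8 kcal/mol at B3LYP-D3(BJ)/def2-SVP, 4.3 kcal/mol at M06-2X/6-311+G(d,p), 0.7 kcal/mol at PBE0-D3(BJ)/def2-SVP, 2.2 kcal/mol at PBE0-D3(BJ)/def2-TZVP and 5.0 kcal/mol at ωB97M-V/def2-TZVP. Each value can also be read against the level that supplied the geometries. To begin with, going from B3LYP-D3(BJ)/def2-SVP to M06-2X/6-311+G(d,p)//B3LYP-D3(BJ)/def2-SVP, in electronic energy in the gas phase, raises the barrier, counted from the reactant at its lowest located minimum, by 2.5 kcal/mol. Next, going from B3LYP-D3(BJ)/def2-SVP to PBE0-D3(BJ)/def2-SVP//B3LYP-D3(BJ)/def2-SVP, in electronic energy in the gas phase, lowers the barrier, counted from the reactant at its lowest located minimum, by 1.1 kcal/mol. Then, going from B3LYP-D3(BJ)/def2-SVP to PBE0-D3(BJ)/def2-TZVP//B3LYP-D3(BJ)/def2-SVP, in electronic energy in the gas phase, moves the barrier, counted from the reactant at its lowest located minimum, by 0.4 kcal/mol: the two values count as about the same.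

The medium comes last. How far does a continuum solvent move the barrier? For the polar solvent, the barrier, counted from the reactant at its lowest located minimum, moves by 0.1 kcal/mol on the way from the gas phase into a conductor-like polarizable continuum model of acetonitrile, at B3LYP-D3(BJ)/def2-SVP, in electronic energy: the two values count as about the same. With the second model, the barrier, counted from the reactant at its lowest located minimum, moves by 0.1 kcal/mol on the way from the gas phase into the SMD (solvation model based on density) continuum model of acetonitrile, at B3LYP-D3(BJ)/def2-SVP, in electronic energy: the two values count as about the same. Turning to the other solvent, the barrier, counted from the reactant at its lowest located minimum, moves by 0.0 kcal/mol on the way from the gas phase into a conductor-like polarizable continuum model of toluene, at B3LYP-D3(BJ)/def2-SVP, in electronic energy: the two values count as about the same. With its second model, the barrier, counted from the reactant at its lowest located minimum, moves by 0.0 kcal/mol on the way from the gas phase into the SMD (solvation model based on density) continuum model of toluene, at B3LYP-D3(BJ)/def2-SVP, in electronic energy: the two values count as about the same.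

So where does the step lead? The path shows a -30.6 kcal/mol reaction energy in electronic energy between the minima at the two ends of the path at B3LYP-D3(BJ)/def2-SVP in the gas phase. It also shows a -35.3 kcal/mol reaction energy in electronic energy between the minima at the two ends of the path at ωB97M-V/def2-TZVP//B3LYP-D3(BJ)/def2-SVP in the gas phase.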